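`COC1=[CH:7][C@H:5]2[N:9]=[N:2][C@:10]1(C)[N:1]=[N:8]2`

Take nothing on trust and start from the drawing. C10 carries a methyl group and is bonded to the ring carbon that bears the methoxy group. C5 carries one hydrogen and is bonded to C7, which also carries one hydrogen. C5 and C10 are the two bridgeheads, joined by three bridges of two atoms each: N8 with N1, N9 with N2, and C7 with the methoxy-bearing carbon.

The step as drawn is `COC1=[CH:7][C@H:5]2[N:9]=[N:2][C@:10]1(C)[N:1]=[N:8]2>>COc1[c:10](C)[n:2][n:9][cH:5][cH:7]1.[N:8]#[N:1]`. As drawn, from left to right, this step is a retro-Diels-Alder loss of dinitrogen from the bicyclic adduct of an azine and an alkyne. Two bonds break, C10-N1 and N8-C5, and N1 and N8 leave as dinitrogen. What stays behind is a six-membered ring with two adjacent nitrogens, still carrying the methyl and methoxy groups.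

The forecaster reasoned that the new ring and the dinitrogen would both pull the step forward. It concluded that the transition state should come early, before the bonds had stretched far. The forecaster argued that the same pull should keep the barrier down. The forecaster judged that the two breaking bonds would be unequal. It reasoned that the methyl group and the methoxy-bearing neighbour would help C10-N1 to loosen. N8-C5 should have less help, and C10-N1 should stretch ahead of it. The two ruptures were expected to overlap in one continuous descent with no plateau, so the path should run in one stage.

What does the calculation say to each of these? Unless something else is named, barriers are counted from the minimum at the reactant end of the path and given in electronic energy, in the gas phase, at B3LYP-D3(BJ)/def2-SVP. Bond orders are Wiberg bond orders in the IAO basis.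

What do C10-N1 and N8-C5 look like at the opening of the stretch in which they change? 2% of the way along the stretch of the path in which the bonds change, the electronic energy at B3LYP-D3(BJ)/def2-SVP in the gas phase lies 0.3 kcal/mol above the minimum at the reactant end of the path; C10-N1 measures 1.58 Å (bond order 0.84), N8-C5 measures 1.57 Å (0.85).

Where does the saddle point lie? The transition state is reached at 13% of the stretch of the path in which the bonds change. The blind forecast that the transition state would be early holds: the two breaking bonds have made 21% of their change in bond order at the transition state, on average: by that measure (under 40% early, over 60% late) it is early; where it lies on the way, in per cent of the stretch, is another measure.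

How high is that saddle point? The calculation returns a barrier that comes to 2.0 kcal/mol above the minimum at the reactant end of the path, in electronic energy at ωB97M-V/def2-TZVP//B3LYP-D3(BJ)/def2-SVP in the gas phase. Beside it stands a barrier that comes to 1.0 kcal/mol above the minimum at the reactant end of the path, in electronic energy at B3LYP-D3(BJ)/def2-SVP in the gas phase. The blind forecast of 17.0 kcal/mol for the barrier in electronic energy above the minimum at the reactant end of the path at B3LYP-D3(BJ)/def2-SVP in the gas phase lies 16.0 kcal/mol over the calculated value.

Do C10-N1 and N8-C5 really change one after the other? C10-N1 is half changed at 34% of the stretch of the path in which the bonds change, and N8-C5 is half changed at 33% of that stretch. At the transition state, C10-N1 and N8-C5 are about equally far along. On the sequence, the blind forecast that C10-N1 would change before N8-C5 along the path does not hold: along the path N8-C5 and C10-N1 change together. As for the form of the whole path, the forecast that the path would run in one stage holds: along the path the bonds change in one stage.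

How much of C10-N1 and N8-C5 remains further along? 73% of the way along the stretch of the path in which the bonds change, the electronic energy at B3LYP-D3(BJ)/def2-SVP in the gas phase lies 32.3 kcal/mol below the minimum at the reactant end of the path; C10-N1 measures 2.20 Å (bond order 0.12), N8-C5 measures 2.23 Å (0.11). The point at 73% of that stretch is not the path's end: its energy stands 32.6 kcal/mol above the minimum at the product end of the path. The step comes with a -64.9 kcal/mol reaction energy between the minima at the two ends of the path, in electronic energy at B3LYP-D3(BJ)/def2-SVP in the gas phase.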